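`CN(C)C(=O)C[S:1]C.FC(F)(F)[C:4](=[O:5])[O:7][OH:3]`

Step notes, so I can find my way back. In the labelled reaction below, S1 sits between a methyl group and a methylene that leads on to the dimethylamide group. On the other molecule, O3 carries H3 and is bonded to O7. O7 sits on C4, and C4 also holds O5 by a double bond and carries the trifluoromethyl group. The step as drawn: `CN(C)C(=O)C[S:1]C.FC(F)(F)[C:4](=[O:5])[O:7][OH:3]>>CN(C)C(=O)C[S@@:1](C)=[O:3].FC(F)(F)[C:4]([OH:5])=[O:7]`. Comparing the two sides, S1-O3 forms and H3-O5 forms, while O3-H3 and O3-O7 break. Two bonds form and two break. C4-O5 drops to a single bond, and O7-C4 rises to a double bond.

As drawn, from left to right, this step is an oxidation of a sulfide or thiophene at sulfur by a peracid. The barrier is computed for the neutral sulfide and the neutral peracid in the gas phase, so it gives no rate, and this step alone does not show how a sulfide compares with its sulfoxide.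

How high is the saddle point of this step? What happens to that number when the kind of energy changes, and which way does each change go?

Unless something else is named, barriers are counted from the separated molecules and given in electronic energy, in the gas phase, at ωB97M-V/def2-TZVP//B3LYP-D3(BJ)/def2-SVP. On that footing the step has a barrier of 9.2 kcal/mol in electronic energy above the separated molecules at ωB97M-V/def2-TZVP//B3LYP-D3(BJ)/def2-SVP in the gas phase.

Zero-point energy is the vibrational energy a molecule keeps even in its lowest vibrational state. Including that term, the step has a barrier of 9.2 kcal/mol in electronic energy with zero-point energy above the separated molecules at ωB97M-V/def2-TZVP//B3LYP-D3(BJ)/def2-SVP in the gas phase. At B3LYP-D3(BJ)/def2-SVP in the gas phase, electronic energy with zero-point energy in place of electronic energy moves the barrier, counted from the separated molecules, by 0.0 kcal/mol: the two values count as about the same.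

Enthalpy is the next kind, and here the step has a barrier of 9.3 kcal/mol in enthalpy above the separated molecules at ωB97M-V/def2-TZVP//B3LYP-D3(BJ)/def2-SVP in the gas phase. At B3LYP-D3(BJ)/def2-SVP in the gas phase, enthalpy in place of electronic energy moves the barrier, counted from the separated molecules, by 0.1 kcal/mol: the two values count as about the same.

Now free energy, beginning with the harmonic treatment, where the calculation arrives at a barrier of 20.3 kcal/mol in free energy (harmonic, 1 atm) above the separated molecules at ωB97M-V/def2-TZVP//B3LYP-D3(BJ)/def2-SVP in the gas phase. At B3LYP-D3(BJ)/def2-SVP in the gas phase, free energy (harmonic, 1 atm) in place of electronic energy raises the barrier, counted from the separated molecules, by 11.1 kcal/mol.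

Next question: what does the treatment of the low modes do? Switching it gives a barrier of 22.3 kcal/mol in free energy (low modes after Grimme, 1 atm) above the separated molecules at ωB97M-V/def2-TZVP//B3LYP-D3(BJ)/def2-SVP in the gas phase. At B3LYP-D3(BJ)/def2-SVP in the gas phase, free energy (low modes after Grimme, 1 atm) in place of electronic energy raises the barrier, counted from the separated molecules, by 13.1 kcal/mol.

And the standard state? Harmonic free energy at the other standard state comes to a barrier of 18.4 kcal/mol in free energy (harmonic, 1 M) above the separated molecules at ωB97M-V/def2-TZVP//B3LYP-D3(BJ)/def2-SVP in the gas phase. At B3LYP-D3(BJ)/def2-SVP in the gas phase, free energy (harmonic, 1 M) in place of electronic energy raises the barrier, counted from the separated molecules, by 9.2 kcal/mol. With the low-mode treatment and this standard state both in place, the step has a barrier of 20.4 kcal/mol in free energy (low modes after Grimme, 1 M) above the separated molecules at ωB97M-V/def2-TZVP//B3LYP-D3(BJ)/def2-SVP in the gas phase. At B3LYP-D3(BJ)/def2-SVP in the gas phase, free energy (low modes after Grimme, 1 M) in place of electronic energy raises the barrier, counted from the separated molecules, by 11.2 kcal/mol.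

Last, where the step leads.

The path shows a -51.9 kcal/mol reaction energy in electronic energy between the minima at the two ends of the path at B3LYP-D3(BJ)/def2-SVP in the gas phase.

The step has a -60.8 kcal/mol reaction energy in electronic energy between the minima at the two ends of the path at ωB97M-V/def2-TZVP//B3LYP-D3(BJ)/def2-SVP in the gas phase.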